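Start with the bonds in this step: `[Au+:8]<-1(<-[C:5]2N(C=CN2C(C)C)C(C)C)<-[CH:3]#[C:1]1C[NH:4][C:2](=[O:7])c1c(oc2c(cc(-c3cc(F)ccc3)c(O)c2)c1)=[O:6]>>[Au:8](/[CH:3]=[C:1]1/[O:7][C:2](=[NH+:4]C1)c1c(=[O:6])oc2cc(O)c(cc2c1)-c1cc(ccc1)F)<-[C:5]1N(C=CN1C(C)C)C(C)C`

By the drawing, C1-O7 forms, and Au8-C1 breaks. The step is the attack of an amide oxygen on an alkyne bound to gold. Arrows in the drawing mark atoms through which ligands lend electrons to the metal, and neighbouring carbons with arrows are held side-on as one unit. The ligands on Au8 at the start include a diisopropyl imidazolylidene carbene. The other partner on gold is the alkyne at the end of the methylene arm, held through C1 and C3. The system holds one positive charge in all, and no counterion was included. Behind both geometries and energies stands OrbMol v2, which is a neural network potential. The amide nitrogen carries H4 and the methylene arm, and the carbonyl carbon C2 joins the amide to the coumarin ring, where O6 is the lactone carbonyl oxygen.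

The forecaster saw the kind of step, the drawing and a short note on the start, and no number. It reasoned that the strongly donating carbene opposite the alkyne left gold a moderate electrophile, and that the isopropyl groups pointed away from the reacting site and added little cost. It picked C1 as the target, as this internal carbon bore positive charge better than C3 and attack there made a favourable five-membered ring, leaving gold on C3 as an exocyclic vinyl. It judged that O7 already lay on the side of the propargyl arm and needed only a modest twist, and that the pull of the lactone weakened the amide oxygen, while the hydrogen bond from H4 to O6 strengthened as nitrogen gained charge and offset part of that loss, which pointed to a low barrier. For the overall energy, it weighed a pi bond traded for sigma bonds and charge moved onto a resonance-stabilised iminium-type ring against ring strain and lost amide conjugation, and it settled on a clearly downhill step. It pictured a fairly early saddle point, with gold already slipped toward C3.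

Energies are gas-phase electronic energy, counted from the starting minimum; a small network taught on like steps at ωB97M-V/def2-TZVPD adjusted the electronic energies and left the geometries unchanged. The path crosses a saddle point 10.2 kcal/mol above the start. The path started from a single initial conformer. The guess for the barrier, 10.0 kcal/mol, was 0.2 kcal/mol too low. Counted from the start, the final form is 8.0 kcal/mol lower. The product form then faces 18.2 kcal/mol for the reverse step. On end minus start the forecaster gave -14.0 kcal/mol, which is 6.0 kcal/mol too low.

In the end drawing, O7 and C1 sit in a five-membered ring with C2, the nitrogen and the methylene carbon, and gold holds C3 and the carbene carbon C5. At the saddle point C1-O7 is 2.15 Å, in the product form 1.47 Å. The forecast of 2.05 Å for C1-O7 at the saddle point lay 0.10 Å too short. Au8-C1 moves from 2.27 Å in the reactant form to 2.65 Å in the transition structure and to 2.99 Å in the product form. The forecast of 2.65 Å for Au8-C1 at the saddle met the computed value. Turn next to the carbon that keeps gold. Au8-C3 moves from 2.22 Å through 2.10 Å in the transition state to 2.04 Å. C3-C1 passes from 1.22 Å in the reactant form to 1.25 Å in the transition structure and to 1.31 Å in the product form. O7-C2 runs from 1.23 Å through 1.24 Å at the transition state to 1.30 Å. The angle C5-Au8-C3 passes from 176° at the transition state to 179° in the product form. Keep an eye on the amide hydrogen and the lactone carbonyl. At the transition state H4···O6 measures 1.9 Å; it is 1.8 Å in the reactant form and 1.9 Å in the product form. Judged by this distance alone, the guess that the hydrogen bond would strengthen did not hold.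

Before you lean on these numbers, note their origin. OrbMol v2 mimics ωB97M-V with def2-TZVPD. This note covers the ring-forming step alone. The remaining steps of the cycle were not computed.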